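What sits on the reacting atoms, and what has to change? The step is drawn as `[CH2:4]=[O+:8][O-:1].C[N:7](C)/[CH:3]=[CH:9]/C=O>>C[N:7](C)[C@H:3]1[CH2:4][O:8][O:1][C@@H:9]1C=O`. C3 bears the dimethylamino group through N7, and C9 next to it bears the formyl group. C4 is a methylene end joined to O8, and O8 carries O1 as the end of the chain. As drawn, from left to right, this step is a 1,3-dipolar cycloaddition of a carbonyl oxide to an alkene. Partner A is `[CH2:4]=[O+:8][O-:1]`, which bears O1, C4 and O8, and partner B is `C[N:7](C)/[CH:3]=[CH:9]/C=O`, which bears C3, N7 and C9. Two bonds form, C4-C3 and O1-C9, and a five-membered ring closes with C3, C4, O8, O1 and C9 in it. C3-C9 drops to a single bond, and so does C4-O8. To keep the terms fixed from here on, by bond order is meant the Wiberg bond order in the IAO basis, by charge the IAO charge, at B3LYP-D3(BJ)/def2-SVP.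

What could be said from the drawing alone? The forecaster reasoned that the dimethylamino group would push electron density through C3 onto C9 and that C3 would be electron-poor. The forecaster judged the pairing of C4 with C3 and of O1 with C9 to be electronically mismatched. The forecaster expected this mismatch to raise the barrier, and it thought the energetic dipole would offset part of the rise. The forecaster expected O1-C9 to be further along than C4-C3 at the transition state because O1 should be the most reactive site of the dipole. The saddle point should then show a shorter O1-C9 distance than C4-C3 distance.

What does the saddle point look like? The optimised structure has C4-C3 at 2.13 Å and O1-C9 at 2.25 Å at the transition state. For scale, the closed ring has C4-C3 at 1.54 Å at the product end of the path and O1-C9 at 1.42 Å. The blind forecast of 2.30 Å for C4-C3 at the transition state came out 0.17 Å too long. At the other end of the dipole, the forecast of 2.05 Å for O1-C9 came out 0.20 Å too short.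

Does the path stop at an intermediate on the way? The path runs in one stage. How far have the new bonds come at the saddle point? C4-C3 stands at 38% of its change in bond order at the transition state, and O1-C9 stands at 27% of its change in bond order. The blind forecast that O1-C9 would be further along than C4-C3 at the transition state has the numbers leaning against it: they put C4-C3 ahead, though not by enough on every measure for a firm call. Where does that put the saddle point between the two ends? On average the two forming bonds stand at 33% of their change in bond order at the transition state, and this is an early transition state.

Which partner gives electrons on the way there? Partner B has given up 0.13 e of charge at the transition state, and partner A has taken up 0.13 e of charge at the transition state.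

What is the price of bending each partner into shape? From here on, the level is ωB97M-V/def2-TZVP//B3LYP-D3(BJ)/def2-SVP in the gas phase and the energies are given in electronic energy, unless something else is named; a barrier is counted from the complex of the two partners. The electronic distortion energy of partner A at B3LYP-D3(BJ)/def2-SVP in the gas phase, 8.9 kcal/mol, and that of partner B, 9.1 kcal/mol, are about the same. Against that bill stands an electronic interaction energy of -20.1 kcal/mol between the two distorted partners at the transition state at B3LYP-D3(BJ)/def2-SVP in the gas phase.

How high is the step itself? The calculation gives a barrier in electronic energy above the complex of the two partners at ωB97M-V/def2-TZVP//B3LYP-D3(BJ)/def2-SVP in the gas phase that comes to 13.9 kcal/mol. The blind forecast of 9.0 kcal/mol for the barrier in electronic energy above the complex of the two partners at ωB97M-V/def2-TZVP//B3LYP-D3(BJ)/def2-SVP in the gas phase came out 4.9 kcal/mol too low.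

And where does the step end? The path closes with a -42.0 kcal/mol reaction energy in electronic energy between the minima at the two ends of the path at ωB97M-V/def2-TZVP//B3LYP-D3(BJ)/def2-SVP in the gas phase.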